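`CCO[C@@H:4]1[CH:7]=[C:6](OC)[C:9]1=O`

Notes for later, working this one from the drawing. Start with the groups. C4 carries an ethoxy group and one hydrogen, and the drawing gives it a defined stereocentre. Its neighbours are C7, which carries only a hydrogen, and C9, the carbonyl carbon. C6 carries a methoxy group and is double-bonded to C7. C9 closes the loop by being bonded to both C6 and C4. The drawn reactant has a four-membered ring, with the carbonyl carbon as one of its members, and the ethoxy-bearing carbon is directly bonded to that carbonyl carbon.

With labels, the reaction runs `CCO[C@@H:4]1[CH:7]=[C:6](OC)[C:9]1=O>>CCO/[CH:4]=[CH:7]/[C:6](OC)=[C:9]=O`.

The step drawn here, read from left to right, is an electrocyclic ring opening of a cyclobutenone to a vinylketene.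

Now compare the two sides. The right side has no ring. C9-C4 breaks, and it is the one bond that breaks. C9-C6 rises to a double bond. C7-C4 rises to a double bond. C6-C7 drops to a single bond. On the right, C9 has double bonds to C6 and to its oxygen. The ethoxy group stays on C4 and the methoxy group stays on C6 on both sides, and C4 is no longer a stereocentre as drawn.

In these notes, bond orders are Wiberg bond orders in the IAO basis and charges are IAO charges.

What is open? How high is the barrier? Where along the stretch in which the bonds change does the transition state lie? At what point does C9-C4, the ring bond that goes, reach the middle of its change? And in how many stages do the bonds change?

For the path, energies are given in electronic energy at B3LYP-D3(BJ)/def2-SVP in the gas phase, unless something else is named, and a barrier is counted from the minimum at the reactant end of the path.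

Go to the middle of the stretch. The thing to look at there is the ring bond C9-C4: its length, its bond order, and the energy of the molecule at that point.

50% into the stretch of the path in which the bonds change, the electronic energy at B3LYP-D3(BJ)/def2-SVP in the gas phase stands at 22.3 kcal/mol above the minimum at the reactant end of the path; C9-C4 is 2.04 Å long (bond order 0.54).

Where does this bond pass the middle of its change?

C9-C4 reaches half of its change at 54% of the stretch of the path in which the bonds change.

Now the top of the path. Where does the saddle point stand?

The transition state lies at 60% of that stretch, and judged by how far the bond changes have come, the transition state is late.

How high is that saddle point? The calculation finds a barrier of 24.5 kcal/mol in electronic energy above the minimum at the reactant end of the path at B3LYP-D3(BJ)/def2-SVP in the gas phase. Right beside it stands a barrier of 29.6 kcal/mol in electronic energy above the minimum at the reactant end of the path at ωB97M-V/def2-TZVP//B3LYP-D3(BJ)/def2-SVP in the gas phase.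

And the number of stages?

Along the path the bonds change in one stage.

Then back to the ring bond C9-C4, this time at the close of the stretch, looking again at its length, its bond order and the energy there.

96% into the stretch of the path in which the bonds change, the electronic energy at B3LYP-D3(BJ)/def2-SVP in the gas phase stands at 16.0 kcal/mol above the minimum at the reactant end of the path; C9-C4 is 2.58 Å long (bond order 0.10).

The point at 96% of that stretch is not the path's end: its energy stands 9.9 kcal/mol above the minimum at the product end of the path.

The step has a reaction energy of 6.1 kcal/mol in electronic energy between the minima at the two ends of the path at B3LYP-D3(BJ)/def2-SVP in the gas phase.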